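The forecaster thought first of which atoms would have to meet. Testing that thought takes the drawing itself: `Cl[C:5]([CH:4]=[CH2:8])=[CH2:6].Fc1cccc(C[CH:9]=[O:2])c1>>Fc1cccc(C[C@@H:9]2[CH2:8][CH:4]=[C:5](Cl)[CH2:6][O:2]2)c1`. The step drawn here, read from left to right, is a hetero-Diels-Alder reaction of a diene with a heterodienophile. Partner A is `[CH2:8]=[CH:4][C:5](=[CH2:6])Cl`, which bears C4, C5, C6 and C8, and partner B is `[O:2]=[CH:9]Cc1cccc(F)c1`, which bears O2 and C9.

What can be read off before any calculation? The chlorine stands on C5, and the aldehyde carbon C9 carries a methylene group leading to a fluorinated benzene ring. Two bonds form, C8-C9 and C6-O2, and a six-membered ring closes through C9, C8, C4, C5, C6 and O2. C4-C5 rises to a double bond, while C8-C4, C5-C6 and C9-O2 each drop to a single bond.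

What could one reason from these structures alone? The forecaster reasoned that the aldehyde would be poorly activated, with its carbonyl outside any conjugation and no Lewis acid beside it. It argued that the carbon-oxygen bond would form reluctantly. It thought the chlorine on C5 would alter the reactivity only slightly. The forecaster concluded that the thermal climb would be a hard one. On the geometry, the forecaster reasoned that C9 would be the electrophilic end and C8 the nucleophilic one, though it was probably mistaken about C8, since the chlorine should make C6 the more nucleophilic end of the diene. It expected a short C8-C9 contact at the saddle point and a clearly longer C6-O2 contact. The forecaster assumed that the reaction would release only a moderate amount of energy. It concluded that the transition state would be central, with developed bonds still short of product lengths.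

Each of these claims needs a number, and distances are the plainest place to begin. The saddle point in question is exo, and its reacting atoms form a ring of six. For a yardstick, the product has C8-C9 measuring 1.53 Å at the product end of the path and C6-O2 measuring 1.41 Å. How far apart do C8 and C9 stand at the saddle point? The optimised structure has C8-C9 measuring 2.06 Å at the transition state. The forecast of 2.02 Å for C8-C9 turned out 0.04 Å too short, which counts as a hit. And the other pair of atoms? Here the geometry shows C6-O2 measuring 2.02 Å. The forecast of 2.30 Å for C6-O2 turned out 0.28 Å too long.

A distance does not say how much bond exists across it, and for that a second measure is needed. Bond orders are Wiberg bond orders in the IAO basis and charges are IAO charges, at B3LYP-D3(BJ)/def2-SVP. The two new bonds show a C8-C9 bond order of 0.46 at the transition state and a C6-O2 bond order of 0.37. Within the frame of partner A the saddle point has a C4-C5 bond order of 1.39, a C8-C4 bond order of 1.43 and a C5-C6 bond order of 1.44. The carbonyl of partner B shows a C9-O2 bond order of 1.44. How much of the whole change does each new bond carry at this point? C8-C9 has made 46% of its change in bond order, and C6-O2 has made 38% of its change in bond order. Does anything interrupt the way there? The path has a single stage. Where, then, does the saddle point stand? On average the two forming bonds stand at 42% of their change in bond order at the transition state. The blind forecast that the transition state would be central holds: this is a central transition state.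

What about the charges on the atoms of the carbon-oxygen bond? The calculation pairs a charge of -0.28 e on C6 at the reactant end of the path with a charge of -0.13 e on C6 at the transition state. For the oxygen it pairs a charge of -0.37 e on O2 at the reactant end of the path with a charge of -0.44 e on O2 at the transition state.

Next comes the question of energy, and it requires a convention: here the level is ωB97M-V/def2-TZVP//B3LYP-D3(BJ)/def2-SVP in the gas phase, energies are told in electronic energy and a barrier is measured from the separated molecules, save where something else is named. How do the frontier orbitals line up? Partner A has the HOMO of partner A at -6.7 eV at B3LYP-D3(BJ)/def2-SVP and the LUMO of partner A at -1.3 eV at B3LYP-D3(BJ)/def2-SVP. Partner B has the HOMO of partner B at -6.8 eV at B3LYP-D3(BJ)/def2-SVP and the LUMO of partner B at -0.9 eV at B3LYP-D3(BJ)/def2-SVP. Across the pair, the calculation has a gap of 5.8 eV from the HOMO of partner A to the LUMO of partner B at B3LYP-D3(BJ)/def2-SVP and a gap of 5.6 eV from the HOMO of partner B to the LUMO of partner A at B3LYP-D3(BJ)/def2-SVP.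

What does it cost to bring each molecule into its shape at the saddle point? Partner A comes with an electronic distortion energy of partner A of 26.7 kcal/mol at B3LYP-D3(BJ)/def2-SVP in the gas phase. Partner B comes with an electronic distortion energy of partner B of 14.5 kcal/mol at B3LYP-D3(BJ)/def2-SVP in the gas phase. Set against these stands an electronic interaction energy of -21.0 kcal/mol between the two distorted partners at the transition state at B3LYP-D3(BJ)/def2-SVP in the gas phase. The 26.7 kcal/mol of electronic energy to distort partner A, the 14.5 kcal/mol of electronic energy to distort partner B and the electronic interaction energy of -21.0 kcal/mol between them add up to the barrier of 20.2 kcal/mol in electronic energy above the separated molecules at B3LYP-D3(BJ)/def2-SVP in the gas phase.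

What does the whole step release? The two ends of the reaction differ by a reaction energy that comes to -29.0 kcal/mol in electronic energy between the separate, relaxed molecules of the two sides at ωB97M-V/def2-TZVP//B3LYP-D3(BJ)/def2-SVP in the gas phase.

Does a surrounding medium change the height? Going from the gas phase to the SMD (solvation model based on density) continuum model of acetonitrile at B3LYP-D3(BJ)/def2-SVP, in electronic energy, raises the barrier, counted from the separated molecules, by 1.3 kcal/mol. Going from the gas phase to a conductor-like polarizable continuum model of acetonitrile at B3LYP-D3(BJ)/def2-SVP, in electronic energy, raises the barrier, counted from the separated molecules, by 1.7 kcal/mol. Going from the gas phase to a conductor-like polarizable continuum model of toluene at B3LYP-D3(BJ)/def2-SVP, in electronic energy, moves the barrier, counted from the separated molecules, by 1.0 kcal/mol: the two values count as about the same.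

One question remains for a sceptic: how much does the height depend on the method chosen? On the geometries optimised at B3LYP-D3(BJ)/def2-SVP, the saddle point's and those of the minima on both sides, the barrier in electronic energy above the separated molecules in the gas phase comes to 20.2 kcal/mol at B3LYP-D3(BJ)/def2-SVP, 18.6 kcal/mol at B3LYP-D3(BJ)/6-31G(d), 21.4 kcal/mol at PBE0-D3(BJ)/def2-TZVP, 25.8 kcal/mol at ωB97X-D/6-311+G(d,p) and 26.4 kcal/mol at ωB97M-V/def2-TZVP. The blind forecast of 26.0 kcal/mol for the barrier in electronic energy above the separated molecules at ωB97M-V/def2-TZVP//B3LYP-D3(BJ)/def2-SVP in the gas phase turned out 0.4 kcal/mol too low, which counts as a hit.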